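Question: which bonds change in the ring of reacting atoms of `C[CH2:3][C:6](=O)CN.[CH2:7]=[CH2:8]>>C[CH2:3][CH2:7][CH2:8][C:6](=O)CN`, how far is the barrier of this step corrected, and what margin does a further step of its class need? At the saddle point the ring of reacting atoms has four members: C3, C6, C8 and C7. The bonds that change in this step: two carbon-carbon bonds form, a carbon-carbon bond breaks and a carbon-carbon double bond becomes a single bond; the members of its class, steps that start from two molecules, drawn from a public data set and recomputed here, share this pattern. Membership goes by the changing bonds and by which of them share an atom, not by what else the molecules bear; the largest member has 10 non-hydrogen atoms. The ketone `C[CH2:3][C:6](=O)CN` has a chain of four carbons. Its carbonyl carbon C6 bears the oxygen, a methylene carbon that carries the amino group, and C3; it has no hydrogen. C3 bears two hydrogens and a methyl group. The partner `[CH2:7]=[CH2:8]` is ethene, and its two methylene ends, C7 and C8, are joined by a double bond, with two hydrogens on each carbon. In this step C3-C6 breaks, which parts the ethyl group from the carbonyl carbon. C8-C6 forms on one side of the ring and C7-C3 forms on the other, while C8-C7 drops to a single bond. The product `C[CH2:3][CH2:7][CH2:8][C:6](=O)CN` has a two-carbon link between C3 and C6: C6 now bears C8 in place of C3, and C3 bears C7 in place of C6. In this class two molecules meet at the saddle point; level, geometries and harmonic frequencies: B3LYP-D3(BJ)/def2-SVP; ideal gases, 298.15 K, 1 atm each; barriers count from the separated molecules. Three terms lead from the electronic barrier to the free energy of activation: zero-point energy, thermal enthalpy, and minus the temperature times the entropy, each as a change. In electronic energy the barrier is 67.9 kcal/mol, in free energy 81.8 kcal/mol: this step's correction comes to +13.9 kcal/mol. +13.8 kcal/mol is the entropy term by itself: where two molecules moved and turned freely, one unit does so at the saddle point, and the rest has become vibration. 186 steps counted for the class: a median correction of +13.8 kcal/mol, four in five between +12.2 kcal/mol and +15.2 kcal/mol; this step's correction lies inside that range. For a further step of the class: its electronic barrier plus 13.8 kcal/mol, margin 1.6 kcal/mol: enough in at least four of five counted steps. This step's own sum, 81.7 kcal/mol, misses the computed 81.8 kcal/mol by 0.1 kcal/mol: inside the margin.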